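Look at the two molecules as drawn, and ask what sits on each reacting atom. The small one is `Cl[C:7]#[N+:1][O-:3]`: chlorine sits on C7, C7 is joined to N1, and N1 carries O3 at the far end. The other is `COC(=O)[C:4]1=[CH:5]CCCC1=O`, a six-membered ring with a double bond between C4 and C5. What hangs on that double bond? C4 carries the methoxycarbonyl group, and its other ring neighbour is the ketone carbon. C5 carries one hydrogen, and its other ring neighbour is a plain methylene carbon.

So you have two ends on each partner, and there are two ways to join them. Which bonds form? In the methoxycarbonyl-bearing carbon at carbon path, `Cl[C:7]#[N+:1][O-:3].COC(=O)[C:4]1=[CH:5]CCCC1=O>>COC(=O)[C@@:4]12C(=O)CCC[C@@H:5]1[O:3][N:1]=[C:7]2Cl`, C7-C4 and O3-C5 form. In the methoxycarbonyl-bearing carbon at oxygen path, `Cl[C:7]#[N+:1][O-:3].COC(=O)[C:4]1=[CH:5]CCCC1=O>>COC(=O)[C@:4]12C(=O)CCC[C@H:5]1[C:7](Cl)=[N:1][O:3]2`, C7-C5 and O3-C4 form. Either way two bonds form, C4-C5 drops to a single bond, N1-C7 drops to a double bond, and a new five-membered ring closes onto the six-membered one.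

What might you guess from the structures alone? The forecaster reasoned that the chlorine-bearing C7 should approach the open methine C5. It thought that the small oxygen O3 should close onto the carbon with the two carbonyl groups. It argued that the orbitals should favour this pairing as well, which is probably mistaken, since it is the other pairing that joins the nucleophilic O3 to the electrophilic C5. The forecaster argued that the other pairing would press C7 against a carbon already beside two carbonyl groups. The forecaster expected that the methoxycarbonyl-bearing carbon at oxygen path would have the lower barrier, and that the other path would lie above it by a definite gap.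

Unless the sentence names something else, read every energy as electronic energy at ωB97M-V/def2-TZVP on geometries from B3LYP-D3(BJ)/def2-SVP in the gas phase and every barrier as measured from the separated molecules. The blind forecast that the methoxycarbonyl-bearing carbon at oxygen path would have the lower barrier does not hold: the barrier in electronic energy above the separated molecules at ωB97M-V/def2-TZVP//B3LYP-D3(BJ)/def2-SVP in the gas phase on the methoxycarbonyl-bearing carbon at oxygen path, 7.4 kcal/mol, is higher than that on the methoxycarbonyl-bearing carbon at carbon path, 5.7 kcal/mol. On the size of the gap, the blind forecast of 2.5 kcal/mol for the gap by which the methoxycarbonyl-bearing carbon at oxygen path would lie below the other, both barriers taken in electronic energy above the separated molecules at ωB97M-V/def2-TZVP//B3LYP-D3(BJ)/def2-SVP in the gas phase, came out 4.2 kcal/mol too large.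

Now walk each path to its saddle point, where the forming bonds can be measured. You need one definition for this: by bond order is meant the Wiberg bond order in the IAO basis, at B3LYP-D3(BJ)/def2-SVP.

Take the pairing of C7 with C4 and of O3 with C5. The optimised structure has C7-C4 at 2.32 Å and O3-C5 at 2.22 Å at the transition state of the methoxycarbonyl-bearing carbon at carbon path. C7-C4 has made 22% of its change in bond order, and O3-C5 has made 27% of its change in bond order. At the transition state of the methoxycarbonyl-bearing carbon at carbon path, O3-C5 and C7-C4 are about equally far along.

Now the other pairing, C7 with C5 and O3 with C4. Here the calculation has C7-C5 at 2.17 Å and O3-C4 at 2.48 Å at the transition state of the methoxycarbonyl-bearing carbon at oxygen path. C7-C5 has made 30% of its change in bond order, and O3-C4 has made 16% of its change in bond order.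

Where do these saddle points sit along their paths? The transition state is early in both paths.

Now put the two paths side by side. The methoxycarbonyl-bearing carbon at carbon path is favoured over the methoxycarbonyl-bearing carbon at oxygen path, of the paths computed. In the calculation, the barrier in electronic energy above the separated molecules at ωB97M-V/def2-TZVP//B3LYP-D3(BJ)/def2-SVP in the gas phase of the methoxycarbonyl-bearing carbon at oxygen path lies 1.7 kcal/mol above that of the methoxycarbonyl-bearing carbon at carbon path.

What about the two products? The reaction energy in electronic energy between the separate, relaxed molecules of the two sides at ωB97M-V/def2-TZVP//B3LYP-D3(BJ)/def2-SVP in the gas phase on the methoxycarbonyl-bearing carbon at carbon path, -56.3 kcal/mol, and that on the methoxycarbonyl-bearing carbon at oxygen path, -56.0 kcal/mol, are about the same.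

And what do the barriers look like at the level used for the geometries? The barrier in electronic energy above the separated molecules at B3LYP-D3(BJ)/def2-SVP in the gas phase on the methoxycarbonyl-bearing carbon at carbon path, 0.5 kcal/mol, and that on the methoxycarbonyl-bearing carbon at oxygen path, 1.2 kcal/mol, are about the same.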